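`CC(C)C[C@H:6]1[CH:4]=[CH:1][CH2:8][S@:7](=O)[O:3]1`

The ring of atoms in which the bonds change runs from O3 through S7, C8, C1 and C4 to C6 and back to O3, in the reaction `CC(C)C[C@H:6]1[CH:4]=[CH:1][CH2:8][S@:7](=O)[O:3]1>>CC(C)C/[CH:6]=[CH:4]/[CH:1]=[CH2:8].O=[S:7]=[O:3]`. The step drawn here, read from left to right, is a retro-hetero-Diels-Alder loss of sulfur dioxide from a sultine to a diene. The reactant `CC(C)C[C@H:6]1[CH:4]=[CH:1][CH2:8][S@:7](=O)[O:3]1` is a six-membered ring of one sulfur atom, one oxygen atom and four carbon atoms. Sulfur S7 is bonded to the ring oxygen O3 and to the methylene carbon C8, and it carries a further oxygen outside the ring, drawn with a double bond. C8 bears two hydrogens and is joined to C1. C1 and C4 are the two ring carbons of the drawn carbon-carbon double bond, and each bears one hydrogen. C4 is joined to C6, and the bond from C6 to O3 closes the ring. C6 bears one hydrogen and an isobutyl group, attached through the methylene carbon of that group. This is the one substituent on the ring carbons, and it stands next to the ring oxygen. C6 and S7 are both drawn as stereocentres.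

The products are two molecules, the diene `CC(C)C/[CH:6]=[CH:4]/[CH:1]=[CH2:8]` and sulfur dioxide `O=[S:7]=[O:3]`. The diene is a chain of C8, C1, C4 and C6, with an unsubstituted methylene end at C8 and the isobutyl group at C6. Its double bond between C4 and C6 is drawn trans. Sulfur dioxide holds S7, O3 and the oxygen that stood outside the ring.

Two bonds break: C8-S7 and C6-O3. C8-C1 rises to a double bond, C4-C6 rises to a double bond, and O3-S7 rises to a double bond. C1-C4 drops to a single bond. Each of these four bonds joins atoms already bonded in the reactant, and no bond forms between atoms that were apart. At the saddle point the six reacting atoms form a ring, and the transition state is exo. Neither product keeps a stereocentre at C6 or S7.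

Energies are electronic, at B3LYP-D3(BJ)/def2-SVP in the gas phase, counted from the minimum at the reactant end of the path; how far a bond has come means the share made of its change in Wiberg bond order between the path's two ends. 15.3 kcal/mol is the barrier, +5.6 kcal/mol the reaction energy. The saddle point has C8-S7 at 2.28 Å (bond order 0.43) and C6-O3 at 1.97 Å (bond order 0.39). 54%: so far, on the mean, the two breaking bonds have come at the saddle point; over 134 steps of the class, computed alike, the median is 55%, and the middle eight tenths run from 52% to 57%: this step lies inside that span. Halved at the median of their reaction energies, +6.8 kcal/mol, these steps show a median of 54% at the saddle points of the less uphill half and of 56% in the other half: in this class the bonds have come less far at the saddle points of the less uphill steps; this step is of the less uphill half. Beside two other classes computed alike, from the most downhill on, each with its median reaction energy and the median of how far the bonds have come at its saddle points: a Curtius rearrangement, 223 steps: -47.6 kcal/mol, 34%; a 1,3-dipolar cycloaddition of a nitrone to an imine, 70 steps: -11.9 kcal/mol, 44%; this step's class, 134 steps: +6.8 kcal/mol, 55%. On a next step of this step's class allow for 3 points to either side of the class's median: eight of ten or more of its steps lie within that; less far the less uphill that next step is. At the more reliable ωB97M-V/def2-TZVP the median reaction energy for the Curtius rearrangement would be about -56 kcal/mol in place of -47.6 kcal/mol.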